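`CC(=O)[C@@:1](C)([CH3:5])[S@@:8](C)=[O:3]`

Right, structures first. C1 carries an acetyl group, a methyl group, a second methyl carbon that I label C5, and the sulfur S8. S8 carries its own methyl group and O3. H5 sits on C5. So O3 and H5 belong to groups that stand on neighbouring carbons, C1 and C5.

The reaction as drawn is `CC(=O)[C@@:1](C)([CH3:5])[S@@:8](C)=[O:3]>>CC(=O)[C:1](C)=[CH2:5].C[S:8][OH:3]`.

Now I read across the arrow. H5 leaves C5 and ends up on O3, so H5-C5 breaks and H5-O3 forms. C1-S8 breaks too. That makes two bonds broken and one new bond. C5-C1 rises to a double bond, and S8-O3 drops to a single bond. The acetyl group stays on C1, and the methyl group stays on S8. The sulfur fragment departs carrying O3 and H5.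

The step drawn here, read from left to right, is a sulfoxide syn elimination.

I have one saddle point to think about. How high is it? And when I say "the barrier", which number do I mean? I pin down my convention now: what follows is electronic energy at ωB97M-V/def2-TZVP on geometries from B3LYP-D3(BJ)/def2-SVP in the gas phase wherever nothing else is named, with each barrier counted from the reactant at its lowest located minimum.

On that footing, the step has a 33.3 kcal/mol barrier in electronic energy above the reactant at its lowest located minimum at ωB97M-V/def2-TZVP//B3LYP-D3(BJ)/def2-SVP in the gas phase.

Next I hold the structures still and change only the level. Keeping the structures of the saddle point and of the minima on both sides as B3LYP-D3(BJ)/def2-SVP gave them, the barrier in electronic energy above the reactant at its lowest located minimum in the gas phase is 20.3 kcal/mol at B3LYP-D3(BJ)/def2-SVP, 24.3 kcal/mol at B3LYP-D3(BJ)/6-31G(d), 29.0 kcal/mol at PBE0-D3(BJ)/def2-TZVP, 28.4 kcal/mol at ωB97X-D/6-311+G(d,p) and 33.3 kcal/mol at ωB97M-V/def2-TZVP.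

I want each shift on its own, measured from the level that made the geometries. I take the basis change within the same functional. In electronic energy in the gas phase, the change from B3LYP-D3(BJ)/def2-SVP to B3LYP-D3(BJ)/6-31G(d)//B3LYP-D3(BJ)/def2-SVP raises the barrier, counted from the reactant at its lowest located minimum, by 4.0 kcal/mol.

I move on to the next functional. In electronic energy in the gas phase, the change from B3LYP-D3(BJ)/def2-SVP to PBE0-D3(BJ)/def2-TZVP//B3LYP-D3(BJ)/def2-SVP raises the barrier, counted from the reactant at its lowest located minimum, by 8.7 kcal/mol.

One comparison remains, and I take it now. In electronic energy in the gas phase, the change from B3LYP-D3(BJ)/def2-SVP to ωB97X-D/6-311+G(d,p)//B3LYP-D3(BJ)/def2-SVP raises the barrier, counted from the reactant at its lowest located minimum, by 8.1 kcal/mol.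

That leaves the far end of the path. Where does the step lead once the two products stand on the right?

The step shows a reaction energy of 0.8 kcal/mol in electronic energy between the minima at the two ends of the path at B3LYP-D3(BJ)/def2-SVP in the gas phase.

The step has a reaction energy of 9.6 kcal/mol in electronic energy between the minima at the two ends of the path at ωB97M-V/def2-TZVP//B3LYP-D3(BJ)/def2-SVP in the gas phase.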